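In the reaction as drawn, `CC[C:6]1=[CH:2][CH:1]=[CH:3]C1.O=C/[CH:8]=[CH:5]/Cl>>CC[C@:6]12C[C@H:3]([CH:1]=[CH:2]1)[C@@H:5](Cl)[C@@H:8]2C=O`, an ethyl group stands on C6, a hydrogen atom on C3, a formyl group on C8 and a chlorine atom on C5. As drawn, from left to right, this step is a Diels-Alder reaction. The left side holds two molecules. One of them, `CC[C:6]1=[CH:2][CH:1]=[CH:3]C1`, is a ring of five carbon atoms with the double bonds C6-C2 and C1-C3, which are joined through the single bond C2-C1; a methylene group links C3 and C6 to complete the ring. The other, `O=C/[CH:8]=[CH:5]/Cl`, is an open chain of three carbon atoms: an aldehyde with the double bond C8-C5, across which the formyl group and the chlorine atom are drawn on opposite sides. The right side holds one molecule, `CC[C@:6]12C[C@H:3]([CH:1]=[CH:2]1)[C@@H:5](Cl)[C@@H:8]2C=O`, a bicyclic aldehyde. Two bonds are new in it: C6-C8 joins the ethyl-bearing carbon to the formyl-bearing carbon, and C3-C5 joins the ring carbon C3 to the chlorine-bearing carbon. These bonds close a six-membered ring, C6, C2, C1, C3, C5 and C8, and the methylene group bridges C6 and C3 across it. C6-C2, C1-C3 and C8-C5 each drops to a single bond, and C2-C1 rises to a double bond. C3, C5, C6 and C8 are each drawn as a stereocentre of defined configuration. In this class two molecules become one; geometries, harmonic frequencies and energies are all computed at B3LYP-D3(BJ)/def2-SVP in the gas phase; each reaction energy is the difference between the separate, relaxed molecules of the two sides: what the product side has, less what the reactant side has. For this step the calculation gives a reaction energy of -26.9 kcal/mol in electronic energy and of -22.3 kcal/mol with zero-point energy: its correction is +4.6 kcal/mol. The correction is a change in zero-point energy, the energy that every vibration keeps even at absolute zero: where two molecules join, part of their translation and rotation turns into new vibrations, which add to the product side's zero-point energy. Across all classes, over 22,029 computed steps in which two molecules become one (none larger than 28 non-hydrogen atoms), around a median of +4.5 kcal/mol, four in five of the corrections lie from +3.4 kcal/mol to +5.6 kcal/mol; a step of an unknown class can go by this: add 4.5 kcal/mol to its electronic reaction energy, give or take 1.1 kcal/mol. That margin comes from the classes counted, most of them cycloadditions, and holds less often outside them. The 4,083 steps counted for this class have their median correction at +5.1 kcal/mol, and four in five of the corrections lie between +3.6 kcal/mol and +5.6 kcal/mol; the step told here stands inside that range. For a further step of the class: add 5.1 kcal/mol to its electronic reaction energy to obtain the one with zero-point energy; margin 1.5 kcal/mol, that range's farthest reach from its median; such a margin covers the correction alone and says nothing of how accurate either reaction energy is. For this step the count of molecules alone leads to -22.4 kcal/mol, the calculation to -22.3 kcal/mol: a gap of 0.1 kcal/mol, inside the count's margin of 1.1 kcal/mol. Worked with the class's median, -26.9 kcal/mol plus 5.1 kcal/mol comes to -21.8 kcal/mol, 0.5 kcal/mol from the computed -22.3 kcal/mol, inside the class's margin of 1.5 kcal/mol; on this step the rule by the count of molecules is the closer of the two.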